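What happens, bond by bond, in the step `C[C:6]#[C:4]C.COC(OC)[S:1][OH:5]>>COC(OC)[S@@:1](/[C:4](C)=[CH:6]/C)=[O:5]`, and how high is its barrier?

Begin with the frontier orbitals, once the names are fixed: partner A is `C[C:6]#[C:4]C`, which bears C4 and C6, and partner B is `COC(OC)[S:1][OH:5]`, which bears S1, O5 and H5. The calculation places the HOMO of partner A at -6.8 eV at B3LYP-D3(BJ)/def2-SVP and the LUMO of partner A at 1.5 eV at B3LYP-D3(BJ)/def2-SVP. For the other molecule it places the HOMO of partner B at -6.3 eV at B3LYP-D3(BJ)/def2-SVP and the LUMO of partner B at -0.3 eV at B3LYP-D3(BJ)/def2-SVP. Which pairing of a filled with an empty orbital lies closer? The gap from the HOMO of partner A to the LUMO of partner B at B3LYP-D3(BJ)/def2-SVP, 6.5 eV, is smaller than the gap from the HOMO of partner B to the LUMO of partner A at B3LYP-D3(BJ)/def2-SVP, 7.8 eV.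

The step drawn here, read from left to right, is a syn addition of a sulfenic acid to an alkyne over five centres, giving the vinyl sulfoxide.

Now the structures. C4 and C6 each carry a methyl group and keep it. S1 carries O5 and a carbon bearing two methoxy groups, and it keeps both; O5 carries H5. Two bonds form, C6-H5 and C4-S1, and O5-H5 breaks. C6-C4 is drawn triple on the left and double on the right, and S1-O5 is drawn single on the left and double on the right. Does H5 leave O5 and reach C6 in one movement, does an intermediate lie on the way, and how far has each bond come at the saddle point?

By bond order is meant the Wiberg bond order in the IAO basis, by charge the IAO charge, at B3LYP-D3(BJ)/def2-SVP. The saddle point has 1.41 Å for C6-H5 and 2.39 Å for C4-S1 and 1.19 Å for O5-H5 at the transition state. The ends of the path have O5-H5 measuring 0.98 Å at the reactant end of the path, C6-H5 measuring 1.10 Å at the product end of the path and C4-S1 measuring 1.83 Å. As for progress, on average the three forming and breaking bonds stand at 42% of their change in bond order at the transition state, and this is a central transition state. Between the two alkyne carbons stands a C6-C4 bond order of 2.28 at the transition state. The path has a single stage, and along the path O5-H5 and C6-H5 change together.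

What moves in the reaction coordinate? The saddle point has a single imaginary frequency of 1106i cm-1. Here of the stretching of the three forming and breaking bonds in the imaginary mode, C6-H5 makes up 52%, and of the stretching of the three forming and breaking bonds in the imaginary mode, O5-H5 makes up 48%.

Which partner gives electrons? Partner B has given up 0.11 e of charge at the transition state, and partner A has taken up 0.11 e of charge at the transition state.

How high is the climb? Here the level is ωB97M-V/def2-TZVP//B3LYP-D3(BJ)/def2-SVP in the gas phase, energies are told in enthalpy and a barrier is measured from the separated molecules, save where something else is named. The calculation gives a 14.5 kcal/mol barrier at ωB97M-V/def2-TZVP//B3LYP-D3(BJ)/def2-SVP in the gas phase, in enthalpy, above the separated molecules.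

What does it cost, in electronic energy, to bend each partner into shape? The electronic distortion energy of partner B at B3LYP-D3(BJ)/def2-SVP in the gas phase, 23.8 kcal/mol, is larger than that of partner A, 20.2 kcal/mol. The balance against the attraction of the partners runs as follows: the 20.2 kcal/mol of electronic energy to distort partner A, the 23.8 kcal/mol of electronic energy to distort partner B and the electronic interaction energy of -33.8 kcal/mol between them add up to the barrier of 10.2 kcal/mol in electronic energy above the separated molecules at B3LYP-D3(BJ)/def2-SVP in the gas phase.

Where does the step end? The computed step closes with a -24.1 kcal/mol reaction energy at ωB97M-V/def2-TZVP//B3LYP-D3(BJ)/def2-SVP in the gas phase, in enthalpy, between the separate, relaxed molecules of the two sides.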